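`[Pd+:5](<-[P:3](C)(C(C)(C)C)C(C)(C)C)([c:6]1cc(sc1[C@@]1(C)N/C(N(C)S(C1)(=O)=O)=N/[H])-c1ccc([nH]1)-c1nnco1)<-[OH:4][B-:2]1(OCCO1)[c:1]1ccc(cc1)F`

We start with the two aryl groups: the fluorophenyl ring sits on boron B2 through C1, and the thiophene ring sits on palladium Pd5 through C6. Here is the step on our board:

`[Pd+:5](<-[P:3](C)(C(C)(C)C)C(C)(C)C)([c:6]1cc(sc1[C@@]1(C)N/C(N(C)S(C1)(=O)=O)=N/[H])-c1ccc([nH]1)-c1nnco1)<-[OH:4][B-:2]1(OCCO1)[c:1]1ccc(cc1)F>>[Pd:5](<-[P:3](C(C)(C)C)(C(C)(C)C)C)(<-[OH:4][B:2]1OCCO1)([c:1]1ccc(F)cc1)[c:6]1cc(sc1[C@]1(C)CS(=O)(N(C)/C(=N\[H])N1)=O)-c1[nH]c(-c2ocnn2)cc1`

The step is a transmetalation from boron to palladium. We read the left side first. B2 carries a negative charge and four neighbours: C1, O4 of the hydroxyl group, and the two oxygens of the five-membered glycol ring. Pd5 carries a positive charge, and O4 gives both electrons to it. Pd5 carries di-tert-butylmethylphosphine through P3. The thiophene holds a six-membered ring with sulfonyl and guanidine units beside C6, and a pyrrole with an oxadiazole at its far end. C1 already touches Pd5 at the start, though the drawing shows no bond between the two. The bond Pd5-C1 is completed, and C1-B2 is lost. Our numbers come from one place. A neural network potential named OrbMol v2 produced coordinates and energies.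

Before any number existed, the forecaster read the boronate as an electron-rich partner whose ipso carbon C1 already leaned on the cationic palladium, with O4 bridging a pre-organized ring of Pd5, O4, B2 and C1. Little reorganization seemed necessary, as the aryl group only had to slide from a contact to a true sigma bond while B2 relaxed toward a neutral, planar geometry. The forecaster judged that the boronate charge outweighed the mild pull of the para fluorine and kept the barrier modest, while the strongly donating phosphine opposite the incoming carbon, its bulk and the ortho-substituted thiophene added enough resistance to rule out an almost vanishing barrier. Charge neutralization looked strongly favorable in the gas phase, and a strong palladium-aryl bond replaced a weakened boron-aryl bond. The cost of placing the two aryl groups side by side and the weak donation left on O4 trimmed that gain without cancelling it, leaving clear exothermicity. The saddle point was pictured as somewhat early, with the forming bond only a little beyond its finished length and the breaking bond clearly stretched.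

Now we open the calculation. Barriers start from the starting minimum, in gas-phase electronic energy. The path gives us an 8.8 kcal/mol barrier. The path was followed from one starting conformer. For the barrier the guess stood at 9.0 kcal/mol, 0.2 kcal/mol too high. Then we go to the far end. Counted from the start, the final form is 5.5 kcal/mol lower. The same profile holds a barrier of 14.3 kcal/mol for the way back. The guess of -14.0 kcal/mol for end minus start was 8.5 kcal/mol too low.

What does the forming bond do on the way up? Pd5-C1 is 2.15 Å at the saddle point, against 2.34 Å in the first minimum and 2.04 Å in the second minimum. The guess for the forming bond at the transition state, 2.22 Å, lay 0.07 Å too long. And the breaking bond? C1-B2 moves from 1.66 Å in the first minimum to 2.01 Å in the transition state. The forecast of 1.88 Å for the breaking bond at the saddle point ended up 0.13 Å too short. Now we turn to the other atoms. Around Pd5, C1 faces P3 and O4 faces C6 at the saddle point. In the first minimum the angle C1-Pd5-O4 is 68°, at the saddle point 77°, in the second minimum 85°. Pd5-P3 runs from 2.27 Å through 2.33 Å in the transition state to 2.42 Å. Pd5-C6 measures 2.00 Å in the transition state, against 1.99 Å in the first minimum and 1.99 Å in the second minimum. B2-O4 moves from 1.55 Å through 1.46 Å at the saddle point to 1.39 Å. We add a note on our source. The potential approximates ωB97M-V with def2-TZVPD. One number remains on the board. Pd5-O4 moves from 2.15 Å in the first minimum to 2.18 Å in the transition structure. The other steps of the cycle were left out.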